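`N(C(c1[c:5]([O-:3])c(=O)n2c(n1)C(C)(C)OCC2)=O)Cc1ccc(F)cc1.C[CH2:9][Br:8]`

How high is the barrier when the substrate meets the bromoethane, given that I keep finding several numbers for one saddle point?

Let us begin with the two bonds at stake, O3-C9 and C9-Br8, in the step as drawn: `N(C(c1[c:5]([O-:3])c(=O)n2c(n1)C(C)(C)OCC2)=O)Cc1ccc(F)cc1.C[CH2:9][Br:8]>>C(=O)(NCc1ccc(cc1)F)c1[c:5](c(n2c(n1)C(OCC2)(C)C)=O)[O:3][CH2:9]C.[Br-:8]`. O3-C9 forms and C9-Br8 breaks. The drawing shows a displacement of halide from an alkyl halide by an aryloxide. In the substrate, O3 is bonded to the ring carbon C5 and carries the formal negative charge; in the bromoethane, C9 holds Br8 and a methyl group. In the product, O3 bears the ethyl group, and bromide stands on its own with the negative charge.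

Your question now splits in two. Which kind of energy do we mean? From which zero do we count? Each answer gives the one saddle point another number, and every such number is a correct barrier once its kind and its zero are named.

Let us fix one convention: barriers start from the separated molecules, in gas-phase electronic energy, if nothing else is said. A neural network potential named OrbMol v2 gave the energies and coordinates. In this setting, the saddle point carries a barrier of 6.1 kcal/mol above the isolated molecules, in electronic energy. The path started from a single initial conformer.

Take the kind of energy next. Bare electronic energy leaves the vibrations out, and the free energy used here brings them in. The treatment of low modes after Grimme places each vibration's entropy between that of a harmonic oscillator and that of a free rotor, the softer vibrations lying closer to the rotor, while zero-point energy and enthalpy stay harmonic. Now for the effect on this step: on the scale of free energy (298 K, 1 atm, low modes after Grimme), the barrier counted from the separate molecules lies 13.0 kcal/mol above its value in electronic energy. The saddle point then carries a barrier of 19.1 kcal/mol above the separate molecules, in free energy.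

Now turn to the zero. Two partners offer two zeros, and the second one comes with the next number. Counted that way, the saddle point carries a barrier of 18.1 kcal/mol above the complex of both partners, in electronic energy. How far apart do the two zeros lie? The electronic barrier is 12.0 kcal/mol higher from the partners' complex than from the separate molecules. With the same zero, the free-energy figure is a barrier of 18.6 kcal/mol above the complex of both partners, in free energy. The potential approximates ωB97M-V with def2-TZVPD.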